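Methyl groups sit on two of the reacting atoms in `C[N:6]=[N+:8]=[N-:2].C[C:1]#[C:7]c1ccc(Br)cc1>>C[n:6]1[n:8][n:2][c:7](-c2ccc(Br)cc2)[c:1]1C`: on N6 at one end of the azide chain and on C1 of the triple bond. C7, the other atom of that triple bond, carries a benzene ring with bromine at the position opposite the attachment. N2, at the other end of the azide chain, bears no group, and N8 stands between N6 and N2. Two bonds form, N6-C1 and N2-C7. Each joins an atom of one molecule to an atom of the other, so the azide chain and C1-C7 close up into a ring. The product `C[c:1]1[c:7](-c2ccc(Br)cc2)[n:2][n:8][n:6]1C` has a ring of five atoms, three nitrogens and two carbons. In that ring the two methyl groups stand on the neighbouring atoms N6 and C1, and the benzene ring stands on C7, the neighbour of N2. The benzene ring and its bromine are drawn alike on both sides, and the methyl groups keep their places, so the drawing puts every change among N6, N8, N2, C7 and C1.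

The step drawn here, read from left to right, is a 1,3-dipolar cycloaddition of an azide to an alkyne.

The atoms to watch on the path are N6, C1, N2 and C7. Unless the sentence names something else, read every energy as electronic energy at B3LYP-D3(BJ)/def2-SVP in the gas phase and every barrier as measured from the complex of the two partners. Here the charges are IAO charges and the bond orders are of Wiberg's kind, in the IAO basis. Where does the transition state lie? 30% of the stretch of the path in which the bonds change lies before the transition state. The gaps N6-C1 and N2-C7 show where the atoms stand: once 26% of the stretch of the path in which the bonds change lies behind, the electronic energy at B3LYP-D3(BJ)/def2-SVP in the gas phase has come to 22.6 kcal/mol above the complex of the two partners; N6-C1 measures 2.24 Å (bond order 0.23), N2-C7 measures 2.25 Å (0.24). How high is the barrier? The calculation gives a 22.8 kcal/mol barrier above the complex of the two partners, in electronic energy at B3LYP-D3(BJ)/def2-SVP in the gas phase. Beside it stands a 26.4 kcal/mol barrier above the complex of the two partners, in electronic energy at ωB97M-V/def2-TZVP//B3LYP-D3(BJ)/def2-SVP in the gas phase. Does the transition state stand early or late? Judged by how far the bond changes have come at the transition state, 21% on average (under 40% early, over 60% late), the transition state is early; the per cent of the stretch says where it lies on the way, which is another measure. The path has a single stage. Then N6-C1 and N2-C7 are read once again: once 75% of the stretch of the path in which the bonds change lies behind, the electronic energy at B3LYP-D3(BJ)/def2-SVP in the gas phase has come to 11.9 kcal/mol below the complex of the two partners; N6-C1 measures 1.73 Å (bond order 0.87), N2-C7 measures 1.67 Å (0.93). The path goes on beyond the point at 75% of that stretch: the energy there is still 55.0 kcal/mol above the minimum at the product end of the path. The calculation arrives at a reaction energy that comes to -66.9 kcal/mol between the minima at the two ends of the path, in electronic energy at B3LYP-D3(BJ)/def2-SVP in the gas phase.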